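I start with the drawing. `CCO[C@]1(C)C[C@H:5]2[CH:7]=[N:4][C@:9]1(C)[N:2]=[N:1]2` is a bridged ring system. Three bridges join C5 and C9, each of two atoms. One bridge is N1 and N2, joined by a double bond, with N1 on C5 and N2 on C9. A second bridge is C7 and N4, also joined by a double bond, with C7 on C5 and N4 on C9. The third bridge is a methylene group on C5 and, on C9, a ring carbon that carries an ethoxy group and a methyl group. C9 itself carries a second methyl group. C5 carries a hydrogen.

Now the other side of the arrow. There I find `CCO[C@]1(C)C[CH:5]=[CH:7][N:4]=[C:9]1C` and `[N:1]#[N:2]`. The drawn organic product is a single six-membered ring, and the ethoxy group and both methyl groups are still on it. The nitrogen bridge has gone. I go through the bonds one at a time. C9-N2 breaks. N1-C5 breaks. So two bonds break, and the drawing shows no new connection between atoms. C9-N4 rises to a double bond. C5-C7 rises to a double bond. C7-N4 drops to a single bond. N2-N1 is drawn double in the bridge and triple in the departing molecule.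

That gives me my list of open questions. Where on the path does the transition state lie? How high is it? Do C9-N2 and N1-C5 change together or one after the other? How many stages does the path have?

Before I answer any of these, I fix my terms. By bond order is meant the Wiberg bond order in the IAO basis, by charge the IAO charge. Barriers are counted from the minimum at the reactant end of the path; unless something else is named they are given in electronic energy, in the gas phase, at B3LYP-D3(BJ)/def2-SVP.

Now I walk the path from the reactant end, and I begin with the location of the saddle point. The transition state lies at 25% of the stretch of the path in which the bonds change. I stop at that place. Two things deserve my attention there: the energy, and the two bonds that tie the nitrogen bridge to the ring. 25% into the stretch of the path in which the bonds change, the electronic energy at B3LYP-D3(BJ)/def2-SVP in the gas phase stands at 6.2 kcal/mol above the minimum at the reactant end of the path; C9-N2 is 1.79 Å long (bond order 0.58), N1-C5 is 1.84 Å long (0.57).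

Next, the height of the climb. The calculation gives a barrier in electronic energy above the minimum at the reactant end of the path at B3LYP-D3(BJ)/def2-SVP in the gas phase that comes to 6.2 kcal/mol. Beside it I set a barrier in electronic energy above the minimum at the reactant end of the path at ωB97M-V/def2-TZVP//B3LYP-D3(BJ)/def2-SVP in the gas phase that comes to 9.5 kcal/mol.

I stay at the saddle point for the question of the two breaking bonds. Which of them has come further there? At the transition state, N1-C5 and C9-N2 are about equally far along. And how does the saddle point rank on the whole set of bond changes? Judged by how far the bond changes have come, the transition state is early.

Now I look past the saddle point, at the midpoint of each bond change. N1-C5 is half changed at 33% of the stretch of the path in which the bonds change, and C9-N2 is half changed at 35% of that stretch.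

Next I count the stages. The path has a single stage.

One place remains, the product end of the stretch. I look at the same two bonds again, with the energy beside them. 99% into the stretch of the path in which the bonds change, the electronic energy at B3LYP-D3(BJ)/def2-SVP in the gas phase stands at 23.4 kcal/mol below the minimum at the reactant end of the path; C9-N2 is 2.43 Å long (bond order 0.05), N1-C5 is 2.58 Å long (0.04).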